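How high is the barrier for `Nc1n(-c2ccc(OC[C:8]#[CH:7])cc2)nnc1-c1onc(n1)-c1cccs1.c1c(ccc(OC)c1)[N:1]=[N+:9]=[N-:6]>>[n:1]1(-c2ccc(OC)cc2)[n:9][n:6][c:8]([cH:7]1)COc1ccc(-n2c(N)c(nn2)-c2onc(n2)-c2sccc2)cc1`, and how long are the two forming bonds at its transition state?

The forecaster judged right away that the alkyne was unactivated, with no conjugating acceptor to lower its orbitals. The forecaster reasoned that the methoxy group would make the azide slightly more electron-rich, and it judged this to matter little in a nearly neutral reaction. The forecaster expected the main cost to be the bending of the azide and the alkyne. It expected a barrier typical of simple azide and alkyne pairs. The forecaster pictured the two large partners in contact with each other. It reasoned that some of this contact would be given up at the transition state, and it thought this would raise the barrier somewhat.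

The forecaster reasoned that N6 was the less hindered end of the azide, and mistook it for the more nucleophilic end, which in an azide is the substituted nitrogen, here N1. It expected N6 to carry more of the bonding, so C8-N6 should be the shorter bond. The forecaster argued that N1 was hindered and that its lone pair and aryl group had to reorganise, so C7-N1 should be the longer bond. It thought that the small demand at C7 would keep this difference moderate.

Read left to right, the step is a cycloaddition of an azide to a terminal alkyne that gives the 1,4-triazole.

Let us read the drawing carefully. In the reactants, C7 is the terminal carbon of the alkyne and C8 carries the methylene group of the ether. N1 bears the anisyl ring, N6 is the terminal nitrogen of the azide, and N9 sits between them. The bonds C7-N1 and C8-N6 form. The product holds a new five-membered ring, a triazole, between the anisyl ring and the methylene group.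

Now we can turn to the calculation. The source of both geometries and energies is the neural network potential OrbMol v2. The potential imitates ωB97M-V/def2-TZVPD. A small network taught on related steps at the potential's target DFT level corrected both geometries and energies. Barriers count from the two partners' complex, in gas-phase electronic energy.

Take the energy question first. This step has an activation barrier of 25.5 kcal/mol. The blind guess of 23.0 kcal/mol for the barrier lay 2.5 kcal/mol too low. Across the whole step the computation gives an energy of reaction of -64.0 kcal/mol between the path's two minima. One conformer and arrangement of the partners was followed, and a lower one is not ruled out.

Next, look inside the transition state. The charges and the Wiberg bond orders are from GFN2-xTB. The alkyne unit shows a bond order of 2.56 for C7-C8 in the transition structure. The azide unit has a bond order of 1.42 for N1-N9 and a bond order of 2.11 for N9-N6. The two new bonds show a bond order of 0.29 for C7-N1 and a bond order of 0.28 for C8-N6.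

That leaves your question on the lengths. In the product the new bonds measure a C7-N1 distance of 1.35 Å at the product end and a C8-N6 distance of 1.36 Å at the end of the path. The optimised saddle point has C7-N1 at 2.07 Å. The forecast of 2.30 Å for C7-N1 proved 0.23 Å too long. Its partner bond shows C8-N6 of length 2.15 Å at the saddle. The forecast of 2.10 Å for C8-N6 came out 0.05 Å too short.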